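`CC(=O)[N-:8]/[N+:5](C)=[N:3]/C.C=CC[CH:6]=[CH2:2]`

N3-C2 and N8-C6 are the two bonds to make in `CC(=O)[N-:8]/[N+:5](C)=[N:3]/C.C=CC[CH:6]=[CH2:2]>>C=CC[C@@H:6]1[N:8](C(C)=O)[N:5](C)[N:3](C)[CH2:2]1`. The step drawn here, read from left to right, is a 1,3-dipolar cycloaddition of an azimine to an alkene. The rest of the change lies in bond order: N3-N5 drops to a single bond, and C2-C6 drops to a single bond as well.

The azimine is `CC(=O)[N-:8]/[N+:5](C)=[N:3]/C`. Its three nitrogens form an open chain, N8, N5, N3. N8 is one end: it carries the formal negative charge and an acetyl group, attached through the carbonyl carbon. N5 is the middle atom: it carries the formal positive charge and a methyl group, and it has the double bond to N3. N3 is the other end and carries a methyl group of its own.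

The alkene is `C=CC[CH:6]=[CH2:2]`, a chain of five carbons with a double bond at each end and one methylene group between the two. The labelled double bond is C2-C6. C2 is the terminal carbon, with two hydrogens. C6 has one hydrogen and the central methylene group, which makes the substituent on C6 an allyl group. The other double bond carries no label and stands unchanged in the product.

The acetyl-bearing end of the azimine meets the allyl-bearing carbon, and the methyl-bearing end meets the terminal carbon. The product, `C=CC[C@@H:6]1[N:8](C(C)=O)[N:5](C)[N:3](C)[CH2:2]1`, has a new five-membered ring of three nitrogens and two carbons, with both formal charges gone. N8 bears the acetyl group and its new bond to C6; N5 and N3 each keep their methyl group, and N3 has its new bond to C2. C2 is a ring methylene, and C6 is a stereocentre bearing one hydrogen and the allyl group.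

Electronic energies in the gas phase, barriers from the separated molecules; both levels on geometries from B3LYP-D3(BJ)/def2-SVP. 14.9 kcal/mol at B3LYP/def2-SVP, 4.4 kcal/mol at B3LYP-D3(BJ)/def2-SVP: this step's barrier moves by -10.5 kcal/mol between the two. Its class, 154 steps computed alike, has a median of -10.3 kcal/mol for that change, with eight of ten from -11.6 kcal/mol to -8.5 kcal/mol: this step lies inside that span. In eight of ten or more of these steps the class's median, added to the barrier at B3LYP/def2-SVP, gave the barrier at B3LYP-D3(BJ)/def2-SVP to within 1.8 kcal/mol: on a next step of the class computed alike allow for that much. On this step itself 14.9 kcal/mol with the median added gives 4.6 kcal/mol, 0.2 kcal/mol from the 4.4 kcal/mol at B3LYP-D3(BJ)/def2-SVP: within that allowance. On the same geometries the more reliable ωB97M-V/def2-TZVP gives this step a barrier of 11.8 kcal/mol.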